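Step to keep for later: `C[C@@H:1]1[C:8](=[O:2])[CH2:4][CH:6]=[C:3]1c1cc(F)cc(F)c1>>C/[CH:1]=[C:3](\c1cc(F)cc(F)c1)[CH:6]=[CH2:4].[C-:8]#[O+:2]`.

Groups at the reacting atoms come first. C8 is the carbonyl carbon, with O2 on it and with C1 and C4 as its two ring neighbours. C1 carries a methyl group and one hydrogen, and it is a stereocentre as drawn. C4 is a methylene carbon. Next to these, C3 carries the aryl group, a phenyl ring with fluorine at both positions meta to the attachment, and C6 carries one hydrogen.

As drawn, from left to right, this step is a cheletropic loss of carbon monoxide from a cyclic ketone to a diene.

The left side is one molecule, a five-membered cyclic ketone with one double bond in the ring. The right side is two molecules: the open-chain diene `[CH2:4]=[CH:6]/[C:3](=[CH:1]/C)c1cc(F)cc(F)c1` and carbon monoxide, `[C-:8]#[O+:2]`. C1-C8 breaks and C4-C8 breaks, so C8 and O2 leave the ring as carbon monoxide. C8-O2 is drawn as a double bond in the ketone and as a triple bond in carbon monoxide, where C8 has a formal negative charge and O2 a formal positive charge. No pair of atoms unbonded on the left is bonded on the right. C1-C3 rises to a double bond, C6-C4 rises to a double bond, and C3-C6 drops to a single bond. In the diene, C3 and C6 are the two inner carbons, C4 is a methylene end, and C1 is the end with the methyl group. The C1-C3 double bond is drawn with the methyl group and the aryl group on the same side.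

A reaction energy is the difference between the separate, relaxed molecules of the two sides; both levels are run on one set of geometries, from B3LYP-D3(BJ)/def2-SVP; all energies are electronic energies in the gas phase. From M06-2X/def2-TZVP to ωB97M-V/def2-TZVP this step's reaction energy goes from 24.0 kcal/mol to 25.1 kcal/mol; that is a shift of +1.1 kcal/mol. In this class, with 454 steps counted, the same change of level shifts the reaction energy by +1.8 kcal/mol in the median, by +1.0 kcal/mol to +2.6 kcal/mol in eight of ten; this step, one of those counted, lies inside that span. Given a further step of the class, the reaction energy at ωB97M-V/def2-TZVP is estimated as the one at M06-2X/def2-TZVP plus 1.8 kcal/mol, allowing 0.8 kcal/mol, that span's farthest reach from its median; it is the shift's spread that the margin measures: how near either level comes to the true value is another matter. This step by the rule: 24.0 kcal/mol plus 1.8 kcal/mol comes to 25.8 kcal/mol, against 25.1 kcal/mol at ωB97M-V/def2-TZVP, a gap of 0.7 kcal/mol, inside the margin.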